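`COC(=O)[C:9]1=[C:3](C(=O)C(F)(F)F)[N:2](C)[C:10](=[O:1])[C:4]1=[O:8]`

Take the bonds N2-C10 and C10-C4 and find them in this reaction: `COC(=O)[C:9]1=[C:3](C(=O)C(F)(F)F)[N:2](C)[C:10](=[O:1])[C:4]1=[O:8]>>COC(=O)[C:9](/[C:3](C(=O)C(F)(F)F)=[N:2]/C)=[C:4]=[O:8].[C-:10]#[O+:1]`. As drawn, from left to right, this step is a loss of carbon monoxide from a pyrrole-2,3-dione to an imidoylketene.

What are you looking at on the left? A five-membered ring with two neighbouring carbonyl groups. Its atoms run C9, C3, N2, C10, C4 and back to C9, and a double bond joins C9 and C3. C10 carries O1 and C4 carries O8, each as a carbonyl oxygen. N2 bears a methyl group, C3 a trifluoroacetyl group, and C9 a methyl ester group.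

What has to go? N2-C10 breaks and C10-C4 breaks. C10 and O1 leave the ring as a separate molecule, carbon monoxide, drawn with a triple bond between C10 and O1, a formal negative charge on C10 and a formal positive charge on O1.

What is new on the product side? You will find no pair of atoms joined there that stood apart on the left. The change lies in bonds that were already present. N2-C3 rises to a double bond, C9-C3 drops to a single bond, and C4-C9 rises to a double bond.

And the larger product? It is an open chain with the ring gone. N2 now has two bonded partners, C3 and its methyl carbon. C4 stands between C9 and O8 as the central carbon of the ketene unit, and C9 is bonded to C4, C3 and the ester carbon.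

The energies are electronic, in the gas phase; both levels are run on one set of geometries, from B3LYP-D3(BJ)/def2-SVP; by reaction energy is meant the difference between the separate, relaxed molecules of the two sides. This step's reaction energy reads 35.6 kcal/mol at B3LYP-D3(BJ)/def2-SVP and 26.6 kcal/mol at B3LYP-D3(BJ)/def2-TZVP: a shift of -9.0 kcal/mol. Within the class, over 226 counted steps, the same change of level shifts the reaction energy by -9.1 kcal/mol in the median, by -9.6 kcal/mol to -8.5 kcal/mol in eight of ten; among those counted, this step lies inside that span. For a further step in this class, the reaction energy at B3LYP-D3(BJ)/def2-TZVP is estimated as the one at B3LYP-D3(BJ)/def2-SVP less 9.1 kcal/mol, with a margin of 0.6 kcal/mol, that span's farthest reach from its median; such a margin covers the move from one level to the other and says nothing of the error left at the second. Worked on this step, 35.6 kcal/mol less 9.1 kcal/mol makes 26.5 kcal/mol, against 26.6 kcal/mol at B3LYP-D3(BJ)/def2-TZVP, a gap of 0.1 kcal/mol, inside the margin.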